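`C[C@@:6]1(c2cccc(F)c2)[CH2:8][CH:3]=[N:5]1`

A methyl group and a phenyl ring with fluorine in the meta position sit on C6 of the four-membered ring in `C[C@@:6]1(c2cccc(F)c2)[CH2:8][CH:3]=[N:5]1>>C/[C:6](c1cccc(F)c1)=[N:5]/[CH:3]=[CH2:8]`. C6 is also bonded to N5 and to the methylene carbon C8, while C3 bears one hydrogen and is double-bonded to N5. To reach `[CH2:8]=[CH:3]/[N:5]=[C:6](/C)c1cccc(F)c1`, C8-C6 breaks, C8-C3 rises to a double bond, N5-C6 rises to a double bond, and C3-N5 drops to a single bond. C6 keeps both of its groups, and the ring gives way to an open chain running from C6 through N5 and C3 to C8. How high is the barrier of this step? How does that figure move with the kind of energy, and how does it move with the level of theory on the same structures? As drawn, from left to right, this step is a four-electron ring opening of a 1-azetine.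

For the energies that follow, the level is ωB97M-V/def2-TZVP//B3LYP-D3(BJ)/def2-SVP in the gas phase, the energies are given in electronic energy and a barrier is counted from the reactant at its lowest located minimum, unless something else is named. On this basis the step faces a barrier of 37.6 kcal/mol in electronic energy above the reactant at its lowest located minimum at ωB97M-V/def2-TZVP//B3LYP-D3(BJ)/def2-SVP in the gas phase. Zero-point energy is the vibrational energy that a molecule retains even at absolute zero. Including it yields a barrier of 35.5 kcal/mol in electronic energy with zero-point energy above the reactant at its lowest located minimum at ωB97M-V/def2-TZVP//B3LYP-D3(BJ)/def2-SVP in the gas phase. The next kind of energy, enthalpy, places the saddle point at a barrier of 35.8 kcal/mol in enthalpy above the reactant at its lowest located minimum at ωB97M-V/def2-TZVP//B3LYP-D3(BJ)/def2-SVP in the gas phase. Free energy then gives a barrier of 35.2 kcal/mol in free energy (harmonic, 1 atm) above the reactant at its lowest located minimum at ωB97M-V/def2-TZVP//B3LYP-D3(BJ)/def2-SVP in the gas phase. A separate treatment of the low modes yields a barrier of 35.3 kcal/mol in free energy (low modes after Grimme, 1 atm) above the reactant at its lowest located minimum at ωB97M-V/def2-TZVP//B3LYP-D3(BJ)/def2-SVP in the gas phase. Passing to the other standard state leaves a barrier of 35.2 kcal/mol in free energy (harmonic, 1 M) above the reactant at its lowest located minimum at ωB97M-V/def2-TZVP//B3LYP-D3(BJ)/def2-SVP in the gas phase and a barrier of 35.3 kcal/mol in free energy (low modes after Grimme, 1 M) above the reactant at its lowest located minimum at ωB97M-V/def2-TZVP//B3LYP-D3(BJ)/def2-SVP in the gas phase. Seen as shifts, going from electronic energy to electronic energy with zero-point energy at B3LYP-D3(BJ)/def2-SVP in the gas phase lowers the barrier, counted from the reactant at its lowest located minimum, by 2.1 kcal/mol, and going from electronic energy to enthalpy at B3LYP-D3(BJ)/def2-SVP in the gas phase lowers the barrier, counted from the reactant at its lowest located minimum, by 1.8 kcal/mol. Likewise, going from electronic energy to free energy (harmonic, 1 atm) at B3LYP-D3(BJ)/def2-SVP in the gas phase lowers the barrier, counted from the reactant at its lowest located minimum, by 2.4 kcal/mol, and going from electronic energy to free energy (low modes after Grimme, 1 atm) at B3LYP-D3(BJ)/def2-SVP in the gas phase lowers the barrier, counted from the reactant at its lowest located minimum, by 2.3 kcal/mol. For the standard state, going from electronic energy to free energy (harmonic, 1 M) at B3LYP-D3(BJ)/def2-SVP in the gas phase lowers the barrier, counted from the reactant at its lowest located minimum, by 2.4 kcal/mol, and going from electronic energy to free energy (low modes after Grimme, 1 M) at B3LYP-D3(BJ)/def2-SVP in the gas phase lowers the barrier, counted from the reactant at its lowest located minimum, by 2.3 kcal/mol.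

The question now turns from the kind of energy to the level of theory. Keeping the structures of the saddle point and of the minima on both sides as B3LYP-D3(BJ)/def2-SVP gave them, the barrier in electronic energy above the reactant at its lowest located minimum in the gas phase is 33.0 kcal/mol at B3LYP-D3(BJ)/def2-SVP, 33.9 kcal/mol at B3LYP/6-31G(d), 38.5 kcal/mol at ωB97X-D/6-311+G(d,p), 38.1 kcal/mol at ωB97X-D/def2-TZVP and 37.6 kcal/mol at ωB97M-V/def2-TZVP. Set against the level of the geometries, going from B3LYP-D3(BJ)/def2-SVP to B3LYP/6-31G(d)//B3LYP-D3(BJ)/def2-SVP, in electronic energy in the gas phase, moves the barrier, counted from the reactant at its lowest located minimum, by 0.9 kcal/mol: the two values count as about the same. In the same comparison, going from B3LYP-D3(BJ)/def2-SVP to ωB97X-D/6-311+G(d,p)//B3LYP-D3(BJ)/def2-SVP, in electronic energy in the gas phase, raises the barrier, counted from the reactant at its lowest located minimum, by 5.5 kcal/mol, and going from B3LYP-D3(BJ)/def2-SVP to ωB97X-D/def2-TZVP//B3LYP-D3(BJ)/def2-SVP, in electronic energy in the gas phase, raises the barrier, counted from the reactant at its lowest located minimum, by 5.1 kcal/mol.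

The open chain lies at the end of the path. The step has a reaction energy that comes to -7.6 kcal/mol in electronic energy between the minima at the two ends of the path at B3LYP-D3(BJ)/def2-SVP in the gas phase. It also has a reaction energy that comes to -2.6 kcal/mol in electronic energy between the minima at the two ends of the path at ωB97M-V/def2-TZVP//B3LYP-D3(BJ)/def2-SVP in the gas phase.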